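`CS(=O)(=O)[N:3]=[N+:7]=[N-:9].C[C:8](C)=[CH2:5]`

Start with the atoms that must react. One partner is a chain of three nitrogens: N3 carries the methanesulfonyl group, N7 stands in the middle with a formal positive charge, and N9 stands at the open end with a formal negative charge and carries no other group. N3 and N7 are joined by a double bond, and N7 and N9 by another. The other partner is an alkene: C5 is a methylene end with two hydrogens, and C8 carries two methyl groups. Written out, the step is `CS(=O)(=O)[N:3]=[N+:7]=[N-:9].C[C:8](C)=[CH2:5]>>CS(=O)(=O)[N:3]1[N:7]=[N:9][C:8](C)(C)[CH2:5]1`.

As drawn, from left to right, this step is a 1,3-dipolar cycloaddition of an azide to an alkene.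

What changes in the drawing? N3-C5 forms, N9-C8 forms, and a ring of five atoms closes through N3, N7, N9, C8 and C5. N3-N7 drops to a single bond, and C5-C8 drops to a single bond. The ring of the product carries the sulfonyl group on N3 and both methyl groups on C8.

How high is the saddle point between these two ends, and is its height a single number? Every value below belongs to one and the same saddle point; what differs is the way the energy is counted. Unless something else is named, an energy here is an electronic energy at ωB97M-V/def2-TZVP on geometries from B3LYP-D3(BJ)/def2-SVP in the gas phase and a barrier is counted from the separated molecules. On that footing, the step has a 20.7 kcal/mol barrier in electronic energy above the separated molecules at ωB97M-V/def2-TZVP//B3LYP-D3(BJ)/def2-SVP in the gas phase.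

What happens once the vibrations enter as zero-point energy? The calculation arrives at a 21.9 kcal/mol barrier in electronic energy with zero-point energy above the separated molecules at ωB97M-V/def2-TZVP//B3LYP-D3(BJ)/def2-SVP in the gas phase. Put as a shift, at B3LYP-D3(BJ)/def2-SVP in the gas phase, electronic energy with zero-point energy in place of electronic energy raises the barrier, counted from the separated molecules, by 1.2 kcal/mol.

And the enthalpy? The step shows a 21.3 kcal/mol barrier in enthalpy above the separated molecules at ωB97M-V/def2-TZVP//B3LYP-D3(BJ)/def2-SVP in the gas phase. As for the shift, at B3LYP-D3(BJ)/def2-SVP in the gas phase, enthalpy in place of electronic energy moves the barrier, counted from the separated molecules, by 0.6 kcal/mol: the two values count as about the same.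

Where does free energy place the saddle point? The free energy of activation is the difference in Gibbs free energy between the transition state and the separated reactants in their standard state. The harmonic treatment yields a 34.5 kcal/mol barrier in free energy (harmonic, 1 atm) above the separated molecules at ωB97M-V/def2-TZVP//B3LYP-D3(BJ)/def2-SVP in the gas phase. Put as a shift, at B3LYP-D3(BJ)/def2-SVP in the gas phase, free energy (harmonic, 1 atm) in place of electronic energy raises the barrier, counted from the separated molecules, by 13.8 kcal/mol.

What does the treatment of the low modes do? Handled after Grimme, they give a 35.0 kcal/mol barrier in free energy (low modes after Grimme, 1 atm) above the separated molecules at ωB97M-V/def2-TZVP//B3LYP-D3(BJ)/def2-SVP in the gas phase. Beside this stands the shift: at B3LYP-D3(BJ)/def2-SVP in the gas phase, free energy (low modes after Grimme, 1 atm) in place of electronic energy raises the barrier, counted from the separated molecules, by 14.3 kcal/mol.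

What remains is the standard state. Counted per concentration, the harmonic treatment yields a 32.6 kcal/mol barrier in free energy (harmonic, 1 M) above the separated molecules at ωB97M-V/def2-TZVP//B3LYP-D3(BJ)/def2-SVP in the gas phase. In the matching shift, at B3LYP-D3(BJ)/def2-SVP in the gas phase, free energy (harmonic, 1 M) in place of electronic energy raises the barrier, counted from the separated molecules, by 11.9 kcal/mol. With the low modes after Grimme, the step has a 33.1 kcal/mol barrier in free energy (low modes after Grimme, 1 M) above the separated molecules at ωB97M-V/def2-TZVP//B3LYP-D3(BJ)/def2-SVP in the gas phase. Here too there is a shift: at B3LYP-D3(BJ)/def2-SVP in the gas phase, free energy (low modes after Grimme, 1 M) in place of electronic energy raises the barrier, counted from the separated molecules, by 12.4 kcal/mol.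

Where does the step lead?

The step has a reaction energy of -25.2 kcal/mol in electronic energy between the minima at the two ends of the path at ωB97M-V/def2-TZVP//B3LYP-D3(BJ)/def2-SVP in the gas phase.

It also has a reaction energy of -19.1 kcal/mol in electronic energy between the minima at the two ends of the path at B3LYP-D3(BJ)/def2-SVP in the gas phase.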